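`Fc1ccc([C:5]#[N+:9][O-:4])cc1.FC(F)(F)[C:7]#[CH:3]>>Fc1ccc(-[c:5]2[n:9][o:4][c:7](C(F)(F)F)[cH:3]2)cc1`

`Fc1ccc([C:5]#[N+:9][O-:4])cc1.OC[C:7]#[CH:3]>>OC[c:7]1[o:4][n:9][c:5](-c2ccc(F)cc2)[cH:3]1`

As drawn, from left to right, either reaction is a 1,3-dipolar cycloaddition of a nitrile oxide to an alkyne.

The single change between the two structures is the group on C7 of the alkyne: the trifluoromethyl member carries a trifluoromethyl group there, and the hydroxymethyl member carries a hydroxymethyl group. C7 is one of the reacting atoms, and it gains a bond in the ring closure, so the varied group stands directly on an atom that forms a new bond. The nitrile oxide is the same molecule in both members. It is a chain of C5, N9 and O4, drawn with a triple bond between C5 and N9, a formal positive charge on N9 and a formal negative charge on O4. C5 is bonded to a benzene ring that bears a fluorine atom in the para position. The alkyne in each member is terminal: its triple bond joins C3, which bears a hydrogen atom, to C7. In both reactions two bonds form, C5-C3 and O4-C7, and the drawing marks none as breaking. C5-N9 and C3-C7, triple in the reactants as drawn, are double bonds in the Kekulé form of the product. Each product is an isoxazole, a five-membered ring of O4, N9, C5, C3 and C7, with the fluorophenyl group on C5 and a hydrogen atom on C3.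

Gaps of 1.0 kcal/mol or less are left uncalled; the two barriers have the same kind of zero: the separated molecules; the barriers are given at B3LYP-D3(BJ)/def2-SVP, in the gas phase, all of them; each structure is optimised at B3LYP-D3(BJ)/def2-SVP, and the harmonic frequencies are computed on it at the same level; the free energies are for 298.15 K, each molecule taken as an ideal gas at 1 atm; from two separated molecules a barrier in free energy also counts the free motion that is lost when the two move as one at the saddle point, which the electronic energy leaves out.

The trifluoromethyl member's barrier stands at 9.0 kcal/mol and the hydroxymethyl member's at 6.0 kcal/mol in electronic energy; the hydroxymethyl member's is the lower by 3.0 kcal/mol.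

For the trifluoromethyl member the barrier in free energy is 20.5 kcal/mol, for the hydroxymethyl member it is 18.8 kcal/mol: the hydroxymethyl member has the lower barrier, by 1.7 kcal/mol.

The change from electronic energy to free energy moves the trifluoromethyl member's barrier by +11.5 kcal/mol and the hydroxymethyl member's by +12.8 kcal/mol; the hydroxymethyl member's barrier less the trifluoromethyl member's makes a gap of -3.0 kcal/mol before the change and of -1.7 kcal/mol after, a move of 1.3 kcal/mol.

Taking the counted pairs of the class together, 182 pairs of 139 reactions, the median size of a barrier's move is 12.2 kcal/mol, that of a gap's move 0.6 kcal/mol; 1.2 kcal/mol or less is the move of eight gaps in ten; where the gap is called in electronic energy, in 99 pairs, the order holds in free energy in 81, turns in 1 and is too close to call in 17; this pair is among those counted.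

With a further pair of the class in view, carry the gap over from electronic energy to free energy unchanged and allow 1.2 kcal/mol, which covers eight cases of ten; the barriers themselves move at least twice as far: 12.2 kcal/mol in the median against 0.6 kcal/mol; these numbers leave aside how near the harmonic treatment comes to the truth.

For this pair the gap's move is 1.3 kcal/mol: beyond the 1.2 kcal/mol that covers eight cases of ten; the order of the two holds, with the hydroxymethyl member the lower in electronic energy as in free energy.

How often such an estimate holds was counted on some computed cases of the class; for further cases it may hold less often.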